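Study note, groups at the reacting atoms read straight off the drawing: `CC(=O)OC[C:9](/[CH:1]=[CH:5]\[CH:8]=[CH:3]\C)=[C:2]=O>>CC(=O)OC[C:9]1=[CH:1][CH:5]=[CH:8][C@@H:3](C)[C:2]1=O`

The step drawn here, read from left to right, is a six-electron ring closure of a dienylketene to a cyclohexa-2,4-dienone.

The open molecule has a chain of six carbons, in the order C2, C9, C1, C5, C8, C3. C2 is the central carbon of the ketene: it carries its oxygen by a double bond and is double-bonded to C9, with nothing else on it. C9 is the other ketene carbon, and it bears an acetoxymethyl group as well as the dienyl chain, which starts at C1. C3, the other end of that chain, bears a methyl group and one hydrogen. The double bond between C1 and C5 is drawn with C9 and C8 cis, and the one between C8 and C3 is drawn with C5 and the methyl group trans. The new bond is C2-C3: C2-C3 forms. C9-C1 rises to a double bond, and C5-C8 rises to a double bond. C2-C9 drops to a single bond, C1-C5 drops to a single bond, and C8-C3 drops to a single bond. The product has a six-membered carbon ring. In it C2 is a ketone carbon, and C3 bears the methyl group and the hydrogen as a stereocentre, drawn with one configuration.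

In this class one molecule passes through the saddle point; level, geometries and harmonic frequencies: B3LYP-D3(BJ)/def2-SVP; an ideal gas, 298.15 K, 1 atm; barriers count from the reactant at its lowest located minimum. To reach a free energy of activation the electronic barrier is corrected for zero-point energy, for thermal enthalpy and, through minus the temperature times its change, for entropy. In free energy the barrier of this step reads 10.4 kcal/mol, in electronic energy 8.4 kcal/mol: they differ by the correction, +2.0 kcal/mol. +1.3 kcal/mol is the median correction over 122 of the class's steps, and +0.5 kcal/mol to +2.1 kcal/mol holds four in five of them; the step told here lies inside that range. The rule to carry over: electronic barrier plus 1.3 kcal/mol gives the barrier in free energy, within 0.8 kcal/mol for at least four in five counted steps. The rule's answer for this step is 9.7 kcal/mol, the calculated barrier 10.4 kcal/mol; they part by 0.7 kcal/mol: inside the margin.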